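In `C/[N:6]=[N+:5](\C)[N-:9]c1cc(F)cc(F)c1` a methyl group sits on each of N6 and N5, and N9 carries a phenyl ring with a fluorine atom at both positions meta to the nitrogen. The three nitrogen atoms form an open chain: N6 is double-bonded to N5, N5 bears the formal positive charge, and N9, singly bonded to N5, bears the formal negative charge. The partner is propyne, `C[C:7]#[CH:4]`, a three-carbon alkyne whose triple bond joins C7 and C4. C7 carries a methyl group and C4, the terminal carbon, carries a hydrogen atom. The two molecules meet through the ends of the nitrogen chain and the two alkyne carbons. The new bond N6-C4 forms between the methyl-bearing end of the chain and the terminal alkyne carbon. The new bond N9-C7 forms between the aryl-bearing end of the chain and the methyl-bearing alkyne carbon. In the same step N6-N5 drops to a single bond and C4-C7 drops to a double bond. The product, `C[N:6]1[N:5](C)[N:9](c2cc(F)cc(F)c2)[C:7](C)=[CH:4]1`, is an uncharged ring of five atoms: three nitrogen atoms in a row and two carbon atoms joined by the remaining double bond.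

A card (a summary in numbers, counted over reactions of one class) of this reaction's class rests on 47 reactions that we have computed ourselves; each is, as drawn, a 1,3-dipolar cycloaddition of an azimine to an alkyne; without exception they pair an azimine that bears methyl groups on its middle nitrogen and one end nitrogen and a group on the other, with a terminal alkyne; where a reaction has more than one path, the card counts the one that bonds the substituted carbon of the alkyne to the end nitrogen of the dipole that bears no methyl group; each holds 15 to 19 non-hydrogen atoms in all. A barrier counts from the separated molecules; all energies are electronic, at ωB97M-V/def2-TZVP//B3LYP-D3(BJ)/def2-SVP in the gas phase. The card's barriers have a median of 15.1 kcal/mol; eight of ten lie between 11.3 kcal/mol and 17.7 kcal/mol. For a member left out, the estimate by the others' median lies 2.4 kcal/mol from its calculated barrier on the mean; it comes within two kcal/mol for 51% of the members. Made without this reaction, the estimate is 15.0 kcal/mol. The barrier that the calculation finds for this reaction is 16.8 kcal/mol. Of the card's barriers eight in ten fill a range, and this one lies inside it. The estimate is 1.8 kcal/mol too low; this miss is smaller than the card's mean error, 2.4 kcal/mol. At the saddle point, eight of ten of the card's reactions show N6-C4 at 1.96 Å to 2.06 Å; estimate 2.02 Å, calculation 2.00 Å; eight of ten of the card's reactions show N9-C7 at 2.24 Å to 2.46 Å; estimate 2.33 Å, calculation 2.24 Å. Which of the two forming bonds is the longer, the estimate has right: N9-C7.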